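In `[CH:2]#[N+:8][CH2-:5].C/[CH:4]=[CH:1]/C>>C[C@@H:4]1[CH:2]=[N:8][CH2:5][C@H:1]1C`, each reacting carbon of the alkene carries a methyl group and a hydrogen, and the two reacting ends of the other partner carry hydrogens and nothing else. As drawn, from left to right, this step is a 1,3-dipolar cycloaddition of a nitrile ylide to an alkene.

The nitrile ylide `[CH:2]#[N+:8][CH2-:5]` is a chain of three heavy atoms. C2 is its carbon end: it bears one hydrogen and is joined to N8 by a triple bond. N8 stands in the middle and has a formal positive charge. C5 is the methylene end: it bears two hydrogens and a formal negative charge, and a single bond joins it to N8. Neither end bears a carbon substituent, and the molecule as a whole has no net charge. The alkene `C/[CH:4]=[CH:1]/C` is drawn as the trans isomer: C4 and C1 are joined by a double bond, and the two methyl groups stand on opposite sides of it. C4 and C1 carry the same pair of groups.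

Two bonds form. C2-C4 joins the carbon end of the ylide to one alkene carbon, and C5-C1 joins the methylene end to the other. C4-C1 drops to a single bond. The product `C[C@@H:4]1[CH:2]=[N:8][CH2:5][C@H:1]1C` has a new five-membered ring of C1, C4, C2, N8 and C5, and it has no formal charges. In it, C2 bears one hydrogen and a double bond to N8, C5 is a methylene group, and C4 and C1 are stereocentres, each bearing a methyl group and a hydrogen.

Geometries from B3LYP-D3(BJ)/def2-SVP; on them electronic energies in the gas phase, barriers from the separated molecules. This step's barrier is 7.9 kcal/mol at B3LYP-D3(BJ)/def2-SVP and 9.4 kcal/mol at B3LYP-D3(BJ)/def2-TZVP: it moves by +1.5 kcal/mol. Among the 102 steps of its class computed alike the median move is +1.8 kcal/mol; between +1.4 kcal/mol and +2.2 kcal/mol lie eight of ten: this step lies inside that span. What to allow for on a next step of this class computed alike: 0.4 kcal/mol around the barrier at B3LYP-D3(BJ)/def2-SVP with the class's median added, as in eight of ten or more of these steps. Tried on this step: 9.7 kcal/mol expected, 9.4 kcal/mol found at B3LYP-D3(BJ)/def2-TZVP: off by 0.3 kcal/mol, inside the allowance.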